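The question is how high the barrier is for `CCC[CH2:1][OH:7].Fc1cc(F)cc([CH:6]=[O:8])c1>>CCC[CH:1]=[O:7].Fc1cc(F)cc([CH2:6][OH:8])c1`, how long the changing bonds are at the transition state, and what that transition state looks like.

The forecaster could see the structures and the bonds that change, along with the level, the medium and what was asked; it could see no number of the calculation. As drawn, from left to right, this step is an uncatalysed transfer of two hydrogens from an alcohol to a carbonyl group. Partner A is `CCC[CH2:1][OH:7]`, which bears C1, H1, H7 and O7, and partner B is `[O:8]=[CH:6]c1cc(F)cc(F)c1`, which bears C6 and O8. As drawn, H1-C1 and O7-H7 break, H1-C6 and H7-O8 form, C1-O7 rises to a double bond and C6-O8 drops to a single bond.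

The forecaster reasoned that both transfers would happen in one transition state. It argued that a cyclic double transfer with no metal or acid catalyst would carry an intrinsic cost. The hydride would have to move through a partially charged, poorly stabilized arrangement. Bringing two molecules together would add an entropic penalty to the free energy. The two fluorine atoms should make C6 a better hydride acceptor and lower the barrier. The propyl chain on C1 should help the hydride depart. From these points the forecaster inferred a single value for the barrier in free energy.

The forecaster thought the step would be close to neutral. It reasoned that a near-neutral step should have a roughly symmetric hydride transfer, so H1-C6 should be stretched about as far as H1-C1. The forecaster pictured H7 between the two oxygens, with O7-H7 only modestly stretched. The forecaster concluded that the transition state would be central.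

Now the calculation. The path has a single stage, and its saddle point has a single imaginary frequency of 1493i cm-1. Of the frontier orbitals, the calculation places the HOMO of partner A at -7.2 eV at B3LYP-D3(BJ)/def2-SVP and the LUMO of partner B at -2.4 eV at B3LYP-D3(BJ)/def2-SVP. The gap from the HOMO of partner A to the LUMO of partner B at B3LYP-D3(BJ)/def2-SVP, 4.9 eV, is smaller than the gap from the HOMO of partner B to the LUMO of partner A at B3LYP-D3(BJ)/def2-SVP, 8.8 eV.

For the energies, unless something else is named, barriers are counted from the separated molecules and given in free energy (low modes after Grimme, 1 M), in the gas phase, at ωB97M-V/def2-TZVP//B3LYP-D3(BJ)/def2-SVP. On the reshaping of the two molecules, the electronic distortion energy of partner B at B3LYP-D3(BJ)/def2-SVP in the gas phase, 14.1 kcal/mol, is smaller than that of partner A, 49.5 kcal/mol. Set against that cost stands an electronic interaction energy of -42.7 kcal/mol between the two distorted partners at the transition state at B3LYP-D3(BJ)/def2-SVP in the gas phase. The 49.5 kcal/mol of electronic energy to distort partner A, the 14.1 kcal/mol of electronic energy to distort partner B and the electronic interaction energy of -42.7 kcal/mol between them add up to the barrier of 20.9 kcal/mol in electronic energy above the separated molecules at B3LYP-D3(BJ)/def2-SVP in the gas phase.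

In free energy the step has a barrier that comes to 36.7 kcal/mol above the separated molecules, in free energy (low modes after Grimme, 1 M) at ωB97M-V/def2-TZVP//B3LYP-D3(BJ)/def2-SVP in the gas phase. The blind forecast of 38.0 kcal/mol for the barrier in free energy (low modes after Grimme, 1 M) above the separated molecules at ωB97M-V/def2-TZVP//B3LYP-D3(BJ)/def2-SVP in the gas phase turned out 1.3 kcal/mol too high, which counts as a hit. The balance between the two sides of the step comes out as a reaction energy that comes to -0.3 kcal/mol between the separate, relaxed molecules of the two sides, in free energy (low modes after Grimme, 1 M) at ωB97M-V/def2-TZVP//B3LYP-D3(BJ)/def2-SVP in the gas phase.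

The geometry comes next. Partner A has an H1-C1 distance of 1.11 Å at the reactant end of the path and an O7-H7 distance of 0.97 Å. On the carbon side of the saddle point, the optimised structure has an H1-C6 distance of 1.34 Å at the transition state. The forecast of 1.38 Å for H1-C6 turned out 0.04 Å too long, which counts as a hit. On the oxygen side, the structure has an O7-H7 distance of 1.19 Å. The forecast of 1.20 Å for O7-H7 turned out 0.01 Å too long, which counts as a hit. The remaining two distances in that structure are an H1-C1 distance of 1.34 Å and an H7-O8 distance of 1.19 Å. The product `[OH:8][CH2:6]c1cc(F)cc(F)c1` has an H1-C6 distance of 1.11 Å at the product end of the path and an H7-O8 distance of 0.97 Å.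

What remains is the look of the transition state, and for that the bonds themselves are the evidence. Here the bond orders are of Wiberg's kind, in the IAO basis, at B3LYP-D3(BJ)/def2-SVP. For the two bonds that form, the bond order of H1-C6 at the transition state, 0.47, and that of H7-O8, 0.44, are about the same. For the two that break, the bond order of H1-C1 at the transition state, 0.45, and that of O7-H7, 0.43, are about the same. The two carbon-oxygen bonds stand at a bond order of 1.32 for C1-O7 at the transition state and a bond order of 1.30 for C6-O8. On average the four forming and breaking bonds stand at 51% of their change in bond order, and the calculation gives a synchronicity of 0.99 at the transition state. H1-C6, H7-O8, H1-C1 and O7-H7 are about equally far along at the transition state. The blind forecast that the transition state would be central holds: the transition state is central.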